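A forecaster working on this case could see the reaction as drawn, the bonds that change, the level and the medium: `C/[CH:6]=[C:5](/O)C[CH:8](C)/[N:2]=[N:9]\[H]>>C[CH2:6][C:5]1(O)C[CH:8]1C.[N:9]#[N:2]`. It could see no number of the calculation. The drawing of `[H]/[N:9]=[N:2]\[CH:8](C)C/[C:5](O)=[CH:6]\C` can be read atom by atom. H9 sits on N9, N9 is double-bonded to N2, and N2 is attached to C8. C8 bears a methyl group and is linked through a methylene carbon to C5. C5 bears the hydroxyl group and is double-bonded to C6, which carries the other methyl group. Two bonds form, C6-H9 and C8-C5, and two break, N9-H9 and C8-N2. C5-C6 drops to a single bond, and N2-N9 rises to a triple bond. The new C8-C5 bond closes a three-membered ring made of C5, C8 and the methylene carbon, which gives `C[CH2:6][C:5]1(O)C[CH:8]1C`, and the nitrogen pair leaves as `[N:9]#[N:2]`. The reacting atoms C5, C6, H9, N9, N2 and C8 form a ring of six atoms at the transition state.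

The forecaster reasoned that the formation of dinitrogen would make the step strongly downhill. It argued that this pull should move the transition state toward the reactant side. The forecaster expected a high geometric price, because the forming carbon-carbon bond closes a three-membered ring. It judged that breaking C8-N2 would be intrinsically harder than breaking N9-H9. The forecaster concluded that the barrier should sit somewhat above that of a simple hydrogen delivery through the same kind of array. The forecaster thought that the hydroxyl on C5 would favour delivery of the hydrogen to C6. It expected the hydrogen to stand about midway in its transfer, while the carbon-carbon bond should still be long. The forecaster judged that the bond changes should be substantially advanced. It concluded that this and the pull toward the reactant side would balance in a central transition state.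

For the energies, unless something else is named, an energy here is an electronic energy at M06-2X/def2-TZVP on geometries from B3LYP-D3(BJ)/def2-SVP in the gas phase, and a barrier is counted from the minimum at the reactant end of the path. The step as a whole comes out with a reaction energy in electronic energy between the minima at the two ends of the path at M06-2X/def2-TZVP//B3LYP-D3(BJ)/def2-SVP in the gas phase that comes to -47.3 kcal/mol. For the climb to the saddle point, the calculation gives a 43.2 kcal/mol barrier in electronic energy above the minimum at the reactant end of the path at M06-2X/def2-TZVP//B3LYP-D3(BJ)/def2-SVP in the gas phase. The blind forecast of 31.0 kcal/mol for the barrier in electronic energy above the minimum at the reactant end of the path at M06-2X/def2-TZVP//B3LYP-D3(BJ)/def2-SVP in the gas phase lies 12.2 kcal/mol under the calculated value.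

The path has a single stage, and its saddle point carries a single imaginary frequency of 1023i cm-1. Within that mode, C6-H9 makes up 54% of the stretching of the four forming and breaking bonds in the imaginary mode, and N9-H9 makes up 44% of the stretching of the four forming and breaking bonds in the imaginary mode. The geometry of the saddle point can now be taken bond by bond. The path ends with a C6-H9 distance of 1.11 Å at the product end of the path, and the optimised structure has a C6-H9 distance of 1.46 Å at the transition state. The forecast of 1.45 Å for C6-H9 is 0.01 Å shorter than the calculated value and counts as a hit. The new ring bond ends the path with a C8-C5 distance of 1.52 Å at the product end of the path, and the saddle point has a C8-C5 distance of 2.31 Å at the transition state. Concerning the ring closure, the forecast of 2.25 Å for C8-C5 is 0.06 Å shorter than the calculated value and counts as a hit. The two breaking bonds start from an N9-H9 distance of 1.05 Å at the reactant end of the path and a C8-N2 distance of 1.48 Å. The saddle point stretches them to an N9-H9 distance of 1.23 Å at the transition state and a C8-N2 distance of 2.09 Å.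

Bond orders are Wiberg bond orders in the IAO basis and charges are IAO charges, at B3LYP-D3(BJ)/def2-SVP. Among the forming bonds, the bond order of C6-H9 at the transition state, 0.33, is larger than that of C8-C5, 0.20. Among the breaking bonds, the bond order of N9-H9 at the transition state, 0.54, and that of C8-N2, 0.51, are about the same. The nitrogen pair shows an N2-N9 bond order of 2.35 at the transition state, and the old alkene bond shows a C5-C6 bond order of 1.43. C8 carries -0.02 e on C8 at the reactant end of the path, then -0.14 e on C8 at the transition state. N9 carries -0.23 e on N9 at the reactant end of the path, then -0.15 e on N9 at the transition state.

For the two bonds to H9, C6-H9 stands at 35% of its change in bond order, and N9-H9 stands at 39% of its change in bond order. N9-H9 and C6-H9 are about equally far along at the transition state. For the two bonds at C8, C8-C5 stands at 21% of its change in bond order at the transition state, and C8-N2 stands at 48% of its change in bond order. At the transition state, C8-C5 is less advanced than C8-N2. For the step as a whole, the four forming and breaking bonds have made 36% of their change in bond order on average at the transition state. As for the position of the saddle point on the path, the blind forecast that the transition state would be central does not hold: the transition state is early.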